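In the azide `Fc1ccc([N:9]=[N+:4]=[N-:1])cc1` the three nitrogens form a chain: N9 bears the fluorophenyl ring, N4 is the central atom with the formal positive charge, and N1 is the bare end with the formal negative charge. The fluorine stands para to N9 on the ring. In the alkyne `CCCC[C:6]#[CH:8]` the triple bond joins C6, which bears a butyl chain, to C8, which bears one hydrogen. Each partner thus has two distinct reacting ends: a substituent on N9 and none on N1, a butyl chain on C6 and a hydrogen on C8.

The two molecules can pair these ends in two ways, and two bonds form on each path. On the substituted carbon at substituted nitrogen path, drawn as `Fc1ccc([N:9]=[N+:4]=[N-:1])cc1.CCCC[C:6]#[CH:8]>>CCCC[c:6]1[n:9](-c2ccc(F)cc2)[n:4][n:1][cH:8]1`, N9-C6 and N1-C8 form. In its product `CCCCc1cnnn1-c1ccc(F)cc1` the butyl chain and the aryl ring stand on neighbouring ring atoms. On the substituted carbon at terminal nitrogen path, drawn as `Fc1ccc([N:9]=[N+:4]=[N-:1])cc1.CCCC[C:6]#[CH:8]>>CCCC[c:6]1[n:1][n:4][n:9](-c2ccc(F)cc2)[cH:8]1`, N9-C8 and N1-C6 form. In its product `CCCC[c:6]1[cH:8][n:9](-c2ccc(F)cc2)[n:4][n:1]1` the atom C8 lies between the carbon with the butyl chain and the nitrogen with the aryl ring. Each product holds a ring of five atoms, three nitrogens in a row and two carbons.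

The forecaster reasoned that small effects would separate the two paths. It reasoned that orbital matching would lean very mildly toward N1 joining C8. On that same path the forecaster expected the butyl chain on C6 and the fluorophenyl ring on N9 to come close across the forming N9-C6 bond. On the other path the forecaster expected the aryl ring to lie beside the unsubstituted C8 and the butyl chain to stay remote from it. The forecaster judged that this closeness would cost more than the orbital bias would recover. The forecaster expected that the substituted carbon at terminal nitrogen path would have the lower barrier.

Here the level is ωB97M-V/def2-TZVP//B3LYP-D3(BJ)/def2-SVP in the gas phase, energies are told in electronic energy and a barrier is measured from the separated molecules, save where something else is named. On the barriers, the blind forecast that the substituted carbon at terminal nitrogen path would have the lower barrier does not hold: the barrier in electronic energy above the separated molecules at ωB97M-V/def2-TZVP//B3LYP-D3(BJ)/def2-SVP in the gas phase on the substituted carbon at terminal nitrogen path, 20.4 kcal/mol, and that on the substituted carbon at substituted nitrogen path, 19.6 kcal/mol, are about the same.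

The next question is what the two transition states look like. The bond orders are of Wiberg's kind, in the IAO basis and the charges are IAO charges, at B3LYP-D3(BJ)/def2-SVP. At the transition state of the substituted carbon at substituted nitrogen path, the reacting atoms N9, N4, N1, C8 and C6 form a ring of five atoms. There, N1-C8 at the transition state of the substituted carbon at substituted nitrogen path, 2.10 Å, is shorter than N9-C6, 2.28 Å. Pairing the atoms the other way brings a new pair of distances, and N9-C8 at the transition state of the substituted carbon at terminal nitrogen path, 2.22 Å, is longer than N1-C6, 2.14 Å. Read as progress along each bond, at the transition state of the substituted carbon at terminal nitrogen path, N1-C6 and N9-C8 are about equally far along. The transition state is early in both paths.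

With both structures in view, the energies can be set side by side, and the barrier in electronic energy above the separated molecules at ωB97M-V/def2-TZVP//B3LYP-D3(BJ)/def2-SVP in the gas phase of the substituted carbon at substituted nitrogen path and that of the substituted carbon at terminal nitrogen path lie 0.8 kcal/mol apart, which counts as about the same. The substituted carbon at substituted nitrogen path and the substituted carbon at terminal nitrogen path lie too close to name a winner.

The charges at the two saddle points can be compared atom by atom. At the bare end of the azide, the charge on N1 at the transition state of the substituted carbon at terminal nitrogen path, -0.15 e, and that at the transition state of the substituted carbon at substituted nitrogen path, -0.14 e, are about the same. The aryl-bearing end carries -0.20 e on N9 at the transition state of the substituted carbon at substituted nitrogen path and -0.18 e on N9 at the transition state of the substituted carbon at terminal nitrogen path. On the alkyne, the butyl-bearing carbon carries 0.01 e on C6 at the transition state of the substituted carbon at substituted nitrogen path and -0.02 e on C6 at the transition state of the substituted carbon at terminal nitrogen path. The carbon with the hydrogen carries -0.23 e on C8 at the transition state of the substituted carbon at substituted nitrogen path and -0.20 e on C8 at the transition state of the substituted carbon at terminal nitrogen path.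

The two products have the same atoms and differ in the places of the butyl chain and the aryl ring on the ring. For these two products, the reaction energy in electronic energy between the separate, relaxed molecules of the two sides at ωB97M-V/def2-TZVP//B3LYP-D3(BJ)/def2-SVP in the gas phase on the substituted carbon at terminal nitrogen path, -71.8 kcal/mol, and that on the substituted carbon at substituted nitrogen path, -71.8 kcal/mol, are about the same. A second pair of barriers remains, and the barrier in electronic energy above the separated molecules at B3LYP-D3(BJ)/def2-SVP in the gas phase on the substituted carbon at terminal nitrogen path, 14.6 kcal/mol, and that on the substituted carbon at substituted nitrogen path, 13.8 kcal/mol, are about the same.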